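What sits on the reacting atoms can be read straight off the drawing: `C[Si](C)(C)C[C:7]1=[CH:6][C:1](=O)[C@H:2]1C#N>>C[Si](C)(C)C/[C:7]([CH:6]=[C:1]=O)=[CH:2]\C#N`. The structure on the left holds a four-membered ring with a carbonyl group in it. C1 is the carbonyl carbon. Next to it stands C2, which bears the cyano group and one hydrogen. C6, on the other side of C1, bears one hydrogen and is joined by the ring's double bond to C7. C7 closes the ring to C2 and carries a methylene group, and that methylene group leads on to a silicon atom with three methyl groups. So the cyano group sits directly on a reacting atom, while the silicon stands two bonds away from C7. On the right the ring is gone: C1 is bonded only to the oxygen and to C6, and the open chain ends in the cyano group on C2.

The step drawn here, read from left to right, is an electrocyclic ring opening of a cyclobutenone to a vinylketene.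

What must change to get from left to right? C1-C2 breaks. C1-C6 rises to a double bond. C7-C2 rises to a double bond. C6-C7 drops to a single bond. How high is the way there, where on it does the transition state lie, and does it run in one go? The drawing answers none of these questions.

From the structures alone, the forecaster judged the opening to be thermally allowed. It reasoned that the growing ketene should ease the passage. The forecaster expected the cyano group on C2 to conjugate with the new double bond and to bring the barrier down. The silylmethyl group on C7 should give mild help to the growing C7-C2 double bond. The forecaster concluded that the opening should be quite easy. The forecaster reasoned that an opening that gives off energy should have an early transition state, with C1-C2 stretched only in part. The forecaster pictured a single continuous stage through the one transition state, with no hidden intermediate.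

Each of those claims needs a number, and a number means little until its terms are fixed. Barriers are counted from the minimum at the reactant end of the path; unless something else is named they are given in electronic energy, in the gas phase, at B3LYP-D3(BJ)/def2-SVP. By bond order is meant the Wiberg bond order in the IAO basis.

What is there to look at along the path? The next bond to ask about is C1-C2. 5% into the stretch of the path in which the bonds change, the electronic energy at B3LYP-D3(BJ)/def2-SVP in the gas phase stands at 7.9 kcal/mol above the minimum at the reactant end of the path; C1-C2 is 1.69 Å long (bond order 0.79).

Where does the transition state lie? The transition state lies at 56% of the stretch of the path in which the bonds change. And how does the breaking bond stand against that position? C1-C2 is half changed at 52% of that stretch.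

How high is that saddle point, and does the answer rest on one method alone? The climb to it comes out as a 16.8 kcal/mol barrier in electronic energy above the minimum at the reactant end of the path at B3LYP-D3(BJ)/def2-SVP in the gas phase. A second method gives a 20.2 kcal/mol barrier in electronic energy above the minimum at the reactant end of the path at ωB97M-V/def2-TZVP//B3LYP-D3(BJ)/def2-SVP in the gas phase.

On the height, the blind forecast of 25.0 kcal/mol for the barrier in electronic energy above the minimum at the reactant end of the path at B3LYP-D3(BJ)/def2-SVP in the gas phase was 8.2 kcal/mol too high. The blind forecast that the transition state would be early does not hold: judged by how far the bond changes have come, the transition state is central. On the course of the bond changes, the forecast that the path would run in one stage holds: along the path the bonds change in one stage.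

What is left of C1-C2 beyond the saddle point? 74% into the stretch of the path in which the bonds change, the electronic energy at B3LYP-D3(BJ)/def2-SVP in the gas phase stands at 13.8 kcal/mol above the minimum at the reactant end of the path; C1-C2 is 2.27 Å long (bond order 0.21). At 74% of that stretch the path is not yet at its end: the energy there lies 20.3 kcal/mol above the minimum at the product end of the path. The step carries a reaction energy in electronic energy between the minima at the two ends of the path at B3LYP-D3(BJ)/def2-SVP in the gas phase that comes to -6.5 kcal/mol.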